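`C/[N:6]=[N+:2](\C)[N-:3]C(=O)C(F)(F)F.N#C[C:8](C#N)=[CH2:9]`

Notes to self on this one. Start with the ring of atoms in which the bonds change: at the saddle point five reacting atoms make up a ring, N6, N2 and N3 from one molecule, C8 and C9 from the other. The step as drawn is `C/[N:6]=[N+:2](\C)[N-:3]C(=O)C(F)(F)F.N#C[C:8](C#N)=[CH2:9]>>C[N:6]1[N:2](C)[N:3](C(=O)C(F)(F)F)[CH2:9][C:8]1(C#N)C#N`. The step drawn here, read from left to right, is a 1,3-dipolar cycloaddition of an azimine to an alkene.

Take the partners one at a time. The azimine is `C/[N:6]=[N+:2](\C)[N-:3]C(=O)C(F)(F)F`, a chain of three nitrogens. N6 is double-bonded to N2, and N2 is single-bonded to N3. The formal charges are plus on N2 and minus on N3, with none on N6. Both N6 and N2 carry a methyl group, so the two methyl groups stand on neighbouring nitrogens. N3, the other end of the chain, carries a carbonyl group, and the carbonyl carbon in turn carries a trifluoromethyl group. The alkene is `[CH2:9]=[C:8](C#N)C#N`, with a double bond between C8 and C9. C8 carries two cyano groups. C9 is a methylene end, with two hydrogens and no other group.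

Now the account of the bonds. Two new bonds are needed to link the partners: N6-C8 forms, and N3-C9 forms. So the methyl-bearing end of the nitrogen chain goes onto the carbon with the two cyano groups, and the acylated end goes onto the methylene carbon. No bond breaks as drawn. N6-N2 drops to a single bond, and C8-C9 drops to a single bond. N2-N3 is drawn as a single bond on both sides of the arrow. The product is `C[N:2]1[N:3](C(=O)C(F)(F)F)[CH2:9][C:8](C#N)(C#N)[N:6]1C`, in which N6, N2, N3, C9 and C8 stand in one closed ring joined by single bonds, and the formal charges are gone. Every substituent stays where it was. N6 and N2 still carry their methyl groups, N3 still carries its carbonyl group with the trifluoromethyl group on it, C8 still carries both cyano groups, and C9 still carries its two hydrogens. C8 now has four bonds to non-hydrogen atoms: N6, C9 and the two cyano carbons.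

A bond's progress is the share made of its change in Wiberg bond order from end to end of the path; the energies, electronic, in the gas phase, at B3LYP-D3(BJ)/def2-SVP, count from the complex of the two partners. The step has a barrier of 6.9 kcal/mol and a reaction energy of -20.7 kcal/mol. At the saddle point N6-C8 measures 2.61 Å (bond order 0.16) and N3-C9 measures 1.90 Å (bond order 0.49). On the mean the two forming bonds have come 32% of their way at the saddle point; the 45 steps of its class computed alike show a median of 39%, eight of ten between 35% and 41%: this step lies under the lower end of that span. Of these steps the half with a reaction energy of -26.9 kcal/mol or under has its saddle points at a median of 38%, the other half at 40%: in this class the bonds have come less far at the saddle points of the more downhill steps; this step is of the less downhill half. Three classes computed alike, in the order of their median reaction energies, each with that median and with the median of how far the bonds have come at its saddle points: a 1,3-dipolar cycloaddition of an azide to an alkyne, 145 steps: -66.6 kcal/mol, 22%; this step's class, 45 steps: -26.9 kcal/mol, 39%; a Cope rearrangement, 509 steps: -2.0 kcal/mol, 49%. Eight of ten or more of the steps of this step's class keep within 4 points of its median; allow for as much on a next step of the class; less far the more downhill that next step is.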